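What could the forecaster see? It had the drawn structures of the two sides and the list of changing bonds. It had no computed energy and no computed length. The reaction as drawn is `c1(/[N:4]=[CH:7]/CCC(CCC)(CCC)[N+]([O-])=O)ccc(cc1)F.C1[C@H]([N:6]([C:1]2=[CH:11]CCCC2)CC1)[C:8]([OH:3])=O>>[NH:4](c1ccc(cc1)F)[C@@H:7](CCC(CCC)(CCC)[N+](=O)[O-])[C@@H:11]1/[C:1](CCCC1)=[N+:6]1/CCC[C@H]1[C:8](=O)[O-:3]`. The change drawn is an addition of a proline enamine to an imine.

What can be read off the drawing? In the substrate, C7 is doubly bonded to N4, which carries the fluorophenyl ring. In the cyclohexanone proline enamine, C1 is doubly bonded to C11 and singly bonded to N6, and H3 sits on O3 of the carboxylic acid. In the product, C7-C11 and N4-H3 form and H3-O3 breaks. C1-C11 drops to a single bond, N6-C1 becomes a double bond, and C7-N4 becomes single. N6 bears a positive formal charge in the product and O3 a negative one. Three things have to be known: how high the saddle point stands, how long C7-C11 is there, and how long N4-H3 is there.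

The forecaster pictured C11 attacking C7 while the acid delivered H3 to N4 in one cyclic process. It thought that a weak contact from the acid to N4 should make C7 strongly electrophilic and should hold the partners together. The forecaster expected attraction between the partners to offset much of the intrinsic barrier. The forecaster reasoned that the separating charge would find no stabilisation in the gas phase, so H3 should be largely transferred to N4 in the transition state. It expected C7-C11 to be clearly partial but fairly advanced there.

How high, then, is the saddle point? Energies and geometries were computed with a neural network potential, OrbMol v2. The measure is gas-phase electronic energy, from the isolated molecules. The balance of the whole step is a -15.7 kcal/mol reaction energy between the separate, relaxed molecules of the two sides. For the climb itself the calculation yields a 2.3 kcal/mol barrier. The blind guess of 4.0 kcal/mol for the barrier lies 1.7 kcal/mol over the calculated value. The barrier is that of a single initial conformer.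

Now the bonds. GFN2-xTB gave the Wiberg bond orders. The product has C7-C11 of length 1.58 Å at the product end of the path, and the computed saddle point has C7-C11 of length 2.33 Å in the transition structure. The forecast of 2.05 Å for C7-C11 is 0.28 Å shorter than the calculated value. The same structure carries a bond order of 0.29 for C7-C11.

And the bonds beside the new one? The saddle point carries a bond order of 1.45 for C1-C11, a bond order of 1.31 for N6-C1 and a bond order of 1.42 for C7-N4.

The acid comes next. The reactant has H3-O3 at 1.00 Å at the reactant end, and the transition state has an H3-O3 separation of 1.76 Å at the saddle. Its two bonds at O3 carry a bond order of 0.06 for H3-O3 and a bond order of 1.44 for O3-C8.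

What remains is N4-H3. At the saddle point the calculation places a bond order of 0.83 for N4-H3. The product has N4-H3 of length 1.02 Å at the product end, and the transition state has N4-H3 at 1.04 Å in the transition state. The forecast of 1.15 Å for N4-H3 is 0.11 Å longer than the calculated value. The potential imitates ωB97M-V in def2-TZVPD. To match DFT on steps of this kind, the energy of the saddle point was lowered by three tenths of a kcal/mol. Electronic energies include no zero-point energy, while a hydrogen moves in this step.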